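Take the step as drawn: `C[N-:3][N+:1]#[C:5]c1ccc([N+](=O)[O-])cc1.C[C:2]#[C:9]C(F)F>>C[n:3]1[n:1][c:5](-c2ccc([N+](=O)[O-])cc2)[c:2](C)[c:9]1C(F)F`. Two bonds have to be made, C5-C2 and N3-C9, and no bond is drawn as breaking outright. C5-N1 and C2-C9 are triple bonds on the left and ring bonds on the right. In `C[N-:3][N+:1]#[C:5]c1ccc([N+](=O)[O-])cc1`, N3 bears the methyl group and the negative charge, N1 bears the positive charge, and C5 bears the nitrophenyl group. In `C[C:2]#[C:9]C(F)F`, C2 bears a methyl group and C9 a difluoromethyl group. The drawing pairs C5 with the methyl-bearing carbon and N3 with the difluoromethyl-bearing carbon. The product `Cc1c(-c2ccc([N+](=O)[O-])cc2)nn(C)c1C(F)F` has a five-membered ring.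

As drawn, from left to right, this step is a 1,3-dipolar cycloaddition of a nitrile imine to an alkyne.

What has to be known before a barrier means anything? A barrier belongs to a level, and that level has to be named. The saddle point and the minima on both sides were optimised at B3LYP-D3(BJ)/def2-SVP in the gas phase. M06-2X/6-31G(d) and ωB97X-D/def2-SVP are single points on those geometries. Two questions stay open. What does going to each of these levels do to the barrier? And what height does each level give? Barriers are counted from the complex of the two partners; unless something else is named they are given in electronic energy, in the gas phase, at B3LYP-D3(BJ)/def2-SVP.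

Take the shifts before the heights. For the first single point, set against B3LYP-D3(BJ)/def2-SVP, M06-2X/6-31G(d)//B3LYP-D3(BJ)/def2-SVP moves the barrier, counted from the complex of the two partners, by 0.3 kcal/mol, which counts as about the same, both in electronic energy in the gas phase. For the second, set against B3LYP-D3(BJ)/def2-SVP, ωB97X-D/def2-SVP//B3LYP-D3(BJ)/def2-SVP raises the barrier, counted from the complex of the two partners, by 1.5 kcal/mol, both in electronic energy in the gas phase. A shift is a difference, and the height itself is a separate question. As for that height, the barrier in electronic energy above the complex of the two partners in the gas phase, always with the saddle point and the minima on both sides as optimised at B3LYP-D3(BJ)/def2-SVP, comes to 13.8 kcal/mol at B3LYP-D3(BJ)/def2-SVP, 14.1 kcal/mol at M06-2X/6-31G(d) and 15.3 kcal/mol at ωB97X-D/def2-SVP.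

The ends of the path raise a question of their own: what energy separates the two minima at each level? The geometry's own level yields a -99.6 kcal/mol reaction energy between the minima at the two ends of the path, in electronic energy at B3LYP-D3(BJ)/def2-SVP in the gas phase. Next comes a -107.3 kcal/mol reaction energy between the minima at the two ends of the path, in electronic energy at M06-2X/6-31G(d)//B3LYP-D3(BJ)/def2-SVP in the gas phase. The second single point brings a -110.4 kcal/mol reaction energy between the minima at the two ends of the path, in electronic energy at ωB97X-D/def2-SVP//B3LYP-D3(BJ)/def2-SVP in the gas phase.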